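Question: how high is the barrier of the step `C/[CH:8]=[CH:5]\[CH:9]=[CH2:2].Clc1ccccc1[CH:4]=[O:7]>>C[C@H:8]1[CH:5]=[CH:9][CH2:2][C@@H:4](c2ccccc2Cl)[O:7]1`, and how far does that number differ from one level of theory to the next?

The structures come first. In the diene, C8 carries the methyl group, C2 is a methylene end, and C5 and C9 stand between them. In the aldehyde, C4 carries the chlorophenyl ring, whose chlorine sits on the ring carbon next to the one bonded to C4, and O7 is the carbonyl oxygen. Two bonds form: C2-C4 and C8-O7. C9-C5 rises to a double bond, C2-C9 and C5-C8 each drop to a single bond, and C4-O7 drops to a single bond. The product is a six-membered ring that holds O7, with the methyl group on C8 and the chlorophenyl ring on C4.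

As drawn, from left to right, this step is a hetero-Diels-Alder reaction of a diene with a heterodienophile.

At the saddle point the reacting atoms form a ring of six atoms, and its shape is exo. This saddle point and the minima on both sides were optimised at B3LYP-D3(BJ)/def2-SVP, and every other level is a single point on those structures. What barrier does each level assign to this one saddle point? What reaction energy goes with it? How large is each shift against the geometry's own level?

The setting, unless another is named: electronic energy, B3LYP-D3(BJ)/def2-SVP, the gas phase, with a barrier measured from the separated molecules. The geometry's own level places the saddle point at a 22.7 kcal/mol barrier at B3LYP-D3(BJ)/def2-SVP in the gas phase, in electronic energy, above the separated molecules. The first single point gives a 23.9 kcal/mol barrier at PBE0-D3(BJ)/def2-TZVP//B3LYP-D3(BJ)/def2-SVP in the gas phase, in electronic energy, above the separated molecules. The second single point gives a 28.5 kcal/mol barrier at ωB97M-V/def2-TZVP//B3LYP-D3(BJ)/def2-SVP in the gas phase, in electronic energy, above the separated molecules.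

Now the reaction energies, taken from the minima on both sides. The geometry's own level yields a reaction energy of -26.2 kcal/mol at B3LYP-D3(BJ)/def2-SVP in the gas phase, in electronic energy, between the separate, relaxed molecules of the two sides. The first single point yields a reaction energy of -30.1 kcal/mol at PBE0-D3(BJ)/def2-TZVP//B3LYP-D3(BJ)/def2-SVP in the gas phase, in electronic energy, between the separate, relaxed molecules of the two sides. The second yields a reaction energy of -29.1 kcal/mol at ωB97M-V/def2-TZVP//B3LYP-D3(BJ)/def2-SVP in the gas phase, in electronic energy, between the separate, relaxed molecules of the two sides.

That leaves the shifts of the barrier, in the same order of levels. From B3LYP-D3(BJ)/def2-SVP to PBE0-D3(BJ)/def2-TZVP//B3LYP-D3(BJ)/def2-SVP the barrier, counted from the separated molecules, rises by 1.2 kcal/mol; both barriers are in electronic energy in the gas phase. From B3LYP-D3(BJ)/def2-SVP to ωB97M-V/def2-TZVP//B3LYP-D3(BJ)/def2-SVP the barrier, counted from the separated molecules, rises by 5.8 kcal/mol; both barriers are in electronic energy in the gas phase.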